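Take the two molecules as drawn, `CO/[CH:1]=[CH:3]/[CH:7]=[CH2:4]` and `CN1C(=O)[CH:9]=[CH:8]C1=O`, and look at what sits on the atoms that will react. C1 carries a methoxy group through its oxygen, while C4, at the other end of the diene, is a plain methylene end. C3 and C7 lie between them and bear only hydrogen. In the second molecule, C8 and C9 share a double bond inside a five-membered ring. Each of them stands next to a carbonyl group, and the nitrogen between those two carbonyls carries a methyl group.

Which bonds have to change? Two new bonds form, C4-C9 and C1-C8. C7-C3 rises to a double bond, while C4-C7, C3-C1 and C9-C8 each drop to a single bond.

Where, then, is the fork, if both paths make the same bonds? It lies in the name: one path goes endo and the other exo, and on each the reacting atoms form a ring of six atoms at the transition state. You can see the difference in the products, `CO[C@@H:1]1[CH:3]=[CH:7][CH2:4][C@@H:9]2C(=O)N(C)C(=O)[C@@H:8]21` for endo and `CO[C@@H:1]1[CH:3]=[CH:7][CH2:4][C@H:9]2C(=O)N(C)C(=O)[C@@H:8]12` for exo, which differ at C8 and C9.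

What could the structures alone tell a forecaster? The forecaster reasoned that on the endo path the two carbonyls would lie beneath the developing diene system. It reasoned that their carbon atoms would then gain a stabilising contact with C3 and C7. The forecaster thought that the exo geometry would offer no such gain. The forecaster expected that the endo path would have the lower barrier and that the margin would be clear but moderate.

Barriers are counted from the separated molecules; unless something else is named they are given in electronic energy, in the gas phase, at ωB97M-V/def2-TZVP//B3LYP-D3(BJ)/def2-SVP. The blind forecast that the endo path would have the lower barrier holds: the barrier in electronic energy above the separated molecules at ωB97M-V/def2-TZVP//B3LYP-D3(BJ)/def2-SVP in the gas phase on the exo path, 14.3 kcal/mol, is higher than that on the endo path, 10.5 kcal/mol. As for the margin, the blind forecast of 2.0 kcal/mol for the gap by which the endo path would lie below the other, both barriers taken in electronic energy above the separated molecules at ωB97M-V/def2-TZVP//B3LYP-D3(BJ)/def2-SVP in the gas phase, came out 1.8 kcal/mol too small, which counts as a hit.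

Put the two paths side by side. The endo path is favoured over the exo path, of the paths computed, and the barrier in electronic energy above the separated molecules at ωB97M-V/def2-TZVP//B3LYP-D3(BJ)/def2-SVP in the gas phase of the endo path lies 3.8 kcal/mol below that of the exo path. Beside these stands a second pair of barriers: the barrier in electronic energy above the separated molecules at B3LYP-D3(BJ)/def2-SVP in the gas phase on the exo path, 5.9 kcal/mol, is higher than that on the endo path, 3.0 kcal/mol. For the step as a whole, the reaction energy in electronic energy between the separate, relaxed molecules of the two sides at ωB97M-V/def2-TZVP//B3LYP-D3(BJ)/def2-SVP in the gas phase on the exo path, -44.5 kcal/mol, is higher than that on the endo path, -45.7 kcal/mol.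

How far has each path come at its transition state? Bond orders are Wiberg bond orders in the IAO basis, at B3LYP-D3(BJ)/def2-SVP. The transition state is early in both paths. The endo saddle point shows 2.08 Å for C4-C9 and 2.42 Å for C1-C8 at the endo transition state, and at the endo transition state, C4-C9 is further along than C1-C8. The exo saddle point shows 2.11 Å for C4-C9 and 2.50 Å for C1-C8 at the exo transition state, and C4-C9 is further along than C1-C8 at the exo transition state. The two paths are about the same in the C4-C9 distance, the share of its change in bond order that C4-C9 has made and the share of its change in bond order that C1-C8 has made, all at the transition state. One distance still separates the pair: C1-C8 at the exo transition state, 2.50 Å, is longer than that bond at the endo transition state, 2.42 Å.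

Does the barrier go along with that bond length at the transition state?

In this pair the lower barrier in electronic energy above the separated molecules at ωB97M-V/def2-TZVP//B3LYP-D3(BJ)/def2-SVP in the gas phase goes with the shorter C1-C8 distance at the transition state.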